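In `[cH:6]1[cH:4][cH:8][n:3][n:5][cH:2]1.CS/[CH:9]=[CH:7]/C>>CS[C@@H:9]1[C@@H:2]2[CH:6]=[CH:4][C@@H:8]([N:3]=[N:5]2)[C@H:7]1C`, two bonds have to be made, C8-C7 and C2-C9, and none has to be broken. The step drawn here, read from left to right, is a Diels-Alder reaction of an azine with an alkene.

The ring of `[cH:6]1[cH:4][cH:8][n:3][n:5][cH:2]1` has six atoms. C8 and C2 are its two carbons bonded to nitrogen, and N3 and N5 are the nitrogens next to them. In `C/[CH:7]=[CH:9]/SC`, C7 carries the methyl group and C9 carries the methylthio group.

What happens to the remaining bonds? C7-C9 drops to a single bond. C8-N3, N5-C2, C4-C8 and C6-C2 each drop to a single bond. N3-N5 rises to a double bond, and C6-C4 rises to a double bond. C8 and C2 end as the bridgeheads of a bicyclic product, linked by three bridges of two atoms each: C7-C9, N3-N5 and C6-C4.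

The saddle point and the minima on both sides were optimised at B3LYP-D3(BJ)/def2-SVP in the gas phase, and each other level is a single point on those geometries. How high is the barrier for this step, and what do the single points give for the same saddle point?

Barriers are counted from the separated molecules; unless something else is named they are given in electronic energy, in the gas phase, at B3LYP-D3(BJ)/def2-SVP. The calculation starts from a 26.0 kcal/mol barrier in electronic energy above the separated molecules at B3LYP-D3(BJ)/def2-SVP in the gas phase. One single point comes to a 37.4 kcal/mol barrier in electronic energy above the separated molecules at B3LYP/6-31G(d)//B3LYP-D3(BJ)/def2-SVP in the gas phase. The other single point comes to a 32.6 kcal/mol barrier in electronic energy above the separated molecules at ωB97X-D/def2-TZVP//B3LYP-D3(BJ)/def2-SVP in the gas phase.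

Where do the two sides of the step stand against each other? The optimised structures give a -6.0 kcal/mol reaction energy in electronic energy between the separate, relaxed molecules of the two sides at B3LYP-D3(BJ)/def2-SVP in the gas phase. One single point places the two sides at a 3.3 kcal/mol reaction energy in electronic energy between the separate, relaxed molecules of the two sides at B3LYP/6-31G(d)//B3LYP-D3(BJ)/def2-SVP in the gas phase. The other yields a -6.5 kcal/mol reaction energy in electronic energy between the separate, relaxed molecules of the two sides at ωB97X-D/def2-TZVP//B3LYP-D3(BJ)/def2-SVP in the gas phase.

How large is the shift in the barrier for each single point? Set against B3LYP-D3(BJ)/def2-SVP, B3LYP/6-31G(d)//B3LYP-D3(BJ)/def2-SVP raises the barrier, counted from the separated molecules, by 11.4 kcal/mol, both in electronic energy in the gas phase. For the remaining single point, set against B3LYP-D3(BJ)/def2-SVP, ωB97X-D/def2-TZVP//B3LYP-D3(BJ)/def2-SVP raises the barrier, counted from the separated molecules, by 6.6 kcal/mol, both in electronic energy in the gas phase.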